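Before any energy, what is drawn? `F/[CH:3]=[CH:9]/[CH:8]=[CH:1]/COC/[CH:6]=[CH:2]/F>>F[C@H:3]1[CH:9]=[CH:8][C@H:1]2COC[C@H:6]2[C@@H:2]1F` A fluorine sits on C3 and another on C2. C1 and C6 carry the two ends of the tether, a chain of methylene, oxygen and methylene. The atoms C3, C9, C8 and C1 make up a diene, and C6 with C2 makes up the alkene partner.

Which bonds have to change? Two bonds form, C3-C2 and C1-C6. C9-C8 rises to a double bond. C3-C9 drops to a single bond, C8-C1 drops to a single bond and C2-C6 drops to a single bond. The product as drawn holds a six-membered ring fused to a five-membered ring that contains the oxygen. At the saddle point the ring fusion is cis. The step drawn here, read from left to right, is an intramolecular Diels-Alder reaction.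

What could be said from the drawing alone? The forecaster reasoned that a plain diene and a plain alkene would meet a concerted barrier of the usual height. The forecaster judged that the two fluorines would give no clear polar pairing to lower it. The forecaster assumed that the tether would force the diene out of its extended form, and it reasoned that this cost would enter a barrier counted from the lowest reactant minimum. For the overall energy, the forecaster reasoned that turning two pi bonds into two sigma bonds would release energy. It thought the fused frame would give some of that back, and it judged that the fluorines would change little.

Now, how high is the barrier, and what exactly is being quoted? Unless the sentence names something else, read every energy as electronic energy at ωB97M-V/def2-TZVP on geometries from B3LYP-D3(BJ)/def2-SVP in the gas phase and every barrier as measured from the reactant at its lowest located minimum. The calculation gives a barrier of 29.4 kcal/mol above the reactant at its lowest located minimum, in electronic energy at ωB97M-V/def2-TZVP//B3LYP-D3(BJ)/def2-SVP in the gas phase. The blind forecast of 26.0 kcal/mol for the barrier in electronic energy above the reactant at its lowest located minimum at ωB97M-V/def2-TZVP//B3LYP-D3(BJ)/def2-SVP in the gas phase was 3.4 kcal/mol too low.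

Is that the only honest starting point to ask about? The minimum at the reactant end of the path is a starting point of its own, and from it the same saddle point stands at a barrier of 26.0 kcal/mol above the minimum at the reactant end of the path, in electronic energy at ωB97M-V/def2-TZVP//B3LYP-D3(BJ)/def2-SVP in the gas phase.

What remains to be checked is the method. Level after level on the same structures (the saddle point and the minima on both sides, from B3LYP-D3(BJ)/def2-SVP), the barrier in electronic energy above the reactant at its lowest located minimum in the gas phase reads 24.4 kcal/mol at B3LYP-D3(BJ)/def2-SVP, 26.2 kcal/mol at M06-2X/6-31G(d), 22.4 kcal/mol at PBE0-D3(BJ)/def2-SVP, 31.3 kcal/mol at ωB97X-D/def2-TZVP and 29.4 kcal/mol at ωB97M-V/def2-TZVP. How far does each level sit from the one that supplied the geometries? With B3LYP-D3(BJ)/def2-SVP as the reference, M06-2X/6-31G(d)//B3LYP-D3(BJ)/def2-SVP gives a barrier, counted from the reactant at its lowest located minimum, that is 1.8 kcal/mol higher, in electronic energy in the gas phase. Next, with B3LYP-D3(BJ)/def2-SVP as the reference, PBE0-D3(BJ)/def2-SVP//B3LYP-D3(BJ)/def2-SVP gives a barrier, counted from the reactant at its lowest located minimum, that is 2.0 kcal/mol lower, in electronic energy in the gas phase. Then, with B3LYP-D3(BJ)/def2-SVP as the reference, ωB97X-D/def2-TZVP//B3LYP-D3(BJ)/def2-SVP gives a barrier, counted from the reactant at its lowest located minimum, that is 6.9 kcal/mol higher, in electronic energy in the gas phase.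

And a surrounding continuum, does it matter? The barrier, counted from the reactant at its lowest located minimum, moves by 0.1 kcal/mol on the way from the gas phase into a conductor-like polarizable continuum model of toluene, at B3LYP-D3(BJ)/def2-SVP, in electronic energy: the two values count as about the same. With the second model of that medium, the barrier, counted from the reactant at its lowest located minimum, moves by 0.5 kcal/mol on the way from the gas phase into the SMD (solvation model based on density) continuum model of toluene, at B3LYP-D3(BJ)/def2-SVP, in electronic energy: the two values count as about the same. For the polar medium, the barrier, counted from the reactant at its lowest located minimum, moves by 0.2 kcal/mol on the way from the gas phase into a conductor-like polarizable continuum model of acetonitrile, at B3LYP-D3(BJ)/def2-SVP, in electronic energy: the two values count as about the same. Its second model completes the check: the barrier, counted from the reactant at its lowest located minimum, moves by 0.8 kcal/mol on the way from the gas phase into the SMD (solvation model based on density) continuum model of acetonitrile, at B3LYP-D3(BJ)/def2-SVP, in electronic energy: the two values count as about the same.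

Where does the step lead? This path has a reaction energy that comes to -45.3 kcal/mol between the minima at the two ends of the path, in electronic energy at ωB97M-V/def2-TZVP//B3LYP-D3(BJ)/def2-SVP in the gas phase. Its two ends also show a reaction energy that comes to -40.1 kcal/mol between the minima at the two ends of the path, in electronic energy at B3LYP-D3(BJ)/def2-SVP in the gas phase. The step has a reaction energy that comes to -42.4 kcal/mol between the reactant and the product, each at its lowest located minimum, in electronic energy at ωB97M-V/def2-TZVP//B3LYP-D3(BJ)/def2-SVP in the gas phase. The blind forecast of -36.0 kcal/mol for the reaction energy in electronic energy between the reactant and the product, each at its lowest located minimum at ωB97M-V/def2-TZVP//B3LYP-D3(BJ)/def2-SVP in the gas phase was 6.4 kcal/mol too high.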